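Which bonds have to be made and broken in `C[C:5](=[CH2:2])[CH2:3][O:1][S@:6](C)=O>>C[C:5]([CH2:2][S@@:6](C)(=O)=[O:1])=[CH2:3]`? C2-S6 forms and C3-O1 breaks.

As drawn, from left to right, this step is a [2,3] rearrangement of an allyl sulfinate to an allyl sulfone.

What stands at the reacting atoms in the reactant, `[CH2:2]=[C:5](C)[CH2:3][O:1][S@:6](C)=O`? C5 bears a methyl group and two methylene carbons, C2 by the double bond and C3 by a single bond. C3 holds O1, and O1 links it to S6, which bears a methyl group and a second oxygen, doubly bonded.

What shape do the reacting atoms take at the saddle point? C2, C5, C3, O1 and S6 form a ring of five atoms.

What is new in the product, `[CH2:3]=[C:5](C)[CH2:2][S:6](C)(=O)=[O:1]`? C5-C3 rises to a double bond, C2-C5 drops to a single bond, and O1-S6 rises to a double bond. S6 now bears C2 and two doubly bonded oxygens, and C3 is a terminal methylene.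

The two barriers are taken from the reactant at its lowest located minimum; one level serves throughout, B3LYP-D3(BJ)/def2-SVP in the gas phase, for geometries and harmonic frequencies too; in this class one molecule passes through the saddle point.

The energy that vibrations keep at absolute zero, the zero-point energy, differs between starting point and saddle point: that difference is added to the electronic barrier.

A correction of -1.3 kcal/mol leads from this step's barrier of 37.4 kcal/mol in electronic energy to 36.1 kcal/mol with zero-point energy.

In the 48 steps counted for this class the median correction is -1.1 kcal/mol, four in five from -1.4 kcal/mol to -0.9 kcal/mol; this step's correction lies inside that range.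

With only the electronic barrier of a further step in hand: take off 1.1 kcal/mol, keep 0.3 kcal/mol as margin; at least four of five counted steps lay inside.

Here: 36.3 kcal/mol with the median correction, 36.1 kcal/mol by the calculation: 0.2 kcal/mol apart, inside the margin.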